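What has to be made and broken in `CC(=O)N(C)[CH2:3][C:5](=O)[CH:6]=[N+:1]=[N-:2]>>CC(=O)N(C)[CH2:3][CH:6]=[C:5]=O.[N:1]#[N:2]`, and how far does the barrier of this step depend on the kind of calculation?

The step drawn here, read from left to right, is a Wolff rearrangement.

Let us take the bonds in turn. One bond has to be made, C3-C6, and two have to be broken, C3-C5 and C6-N1. Two further bonds change their order between the drawn structures, C5-C6 and N1-N2.

Now look at what each reacting atom bears in the reactant. C3 is a methylene carbon: it carries two hydrogens and the amide nitrogen, and its fourth bond goes to C5. C5 is the ketone carbon, with a double bond to its oxygen and single bonds to C3 and C6. C6 carries one hydrogen and is doubly bonded to N1, the middle atom of the diazo group. N1 bears the formal positive charge, and N2, at the end of the group, bears the formal negative charge. The amide nitrogen stands outside the reacting atoms and carries a methyl group and an acetyl group. Neither side of the reaction holds a ring.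

On the right stand two molecules. One is a ketene: C3 is now bonded to C6, which keeps its hydrogen, and C5-C6 rises to a double bond. The other is a neutral nitrogen molecule, in which N1 and N2 share a triple bond and carry no formal charges.

On geometries from B3LYP-D3(BJ)/def2-SVP throughout: electronic energies in the gas phase, with barriers from the reactant at its lowest located minimum.

From B3LYP/def2-SVP to B3LYP-D3(BJ)/def2-SVP this step's barrier goes from 45.0 kcal/mol to 44.8 kcal/mol: by -0.2 kcal/mol.

Its class, 97 steps computed alike, has a median of 0.0 kcal/mol for that change, with eight of ten from -0.7 kcal/mol to +0.8 kcal/mol: this step lies inside that span.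

A small median move, 0.0 kcal/mol: on a next step of this class computed alike allow for 0.8 kcal/mol around the barrier at B3LYP/def2-SVP with the median added: so near the sum came to the barrier at B3LYP-D3(BJ)/def2-SVP in eight of ten or more of these steps.

On this step itself 45.0 kcal/mol with the median added gives 45.0 kcal/mol, 0.2 kcal/mol from the 44.8 kcal/mol at B3LYP-D3(BJ)/def2-SVP: within that allowance.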